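Student: One saddle point, yet people quote several numbers for its barrier; which number is the barrier of this step?

Tutor: Let us start from the drawing: `Fc1cccc([C:7]2=[CH:8][C@@H:9]([SiH3:4])[CH:6]=[CH:2]2)c1>>Fc1cccc([C:7]2=[CH:2][C@H:6]([SiH3:4])[CH:9]=[CH:8]2)c1`. The ring has five carbons. On the left, the silyl group, Si4, stands on C9, whose ring neighbours are C8 and C6, and C9 also carries a hydrogen. The fluorophenyl group stands on C7, which is bonded to C8 and C2, and it is no reacting centre for the silyl group in this drawing. The drawn double bonds are C7-C8 and C6-C2. On the right, Si4 stands on C6. Si4-C6 forms and Si4-C9 breaks. C9-C8 and C2-C7 each rise to a double bond, while C6-C2 and C7-C8 each drop to a single bond.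

As drawn, from left to right, this step is a [1,5]-sigmatropic shift of a silyl group around a cyclopentadiene ring. The two sides of this step are mirror images of one molecule, which a drawing without stereo marks does not show: the step is degenerate.

So what must you ask? How high is the climb, what happens to that height when the kind of energy changes, and what happens when the level of theory or the medium changes?

The setting, unless another is named: electronic energy, ωB97M-V/def2-TZVP//B3LYP-D3(BJ)/def2-SVP, the gas phase; a barrier is measured from the reactant at its lowest located minimum. On this footing the step has a 12.8 kcal/mol barrier in electronic energy above the reactant at its lowest located minimum at ωB97M-V/def2-TZVP//B3LYP-D3(BJ)/def2-SVP in the gas phase.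

Now take the kinds of energy one at a time. Zero-point energy is the energy of vibration that a molecule keeps even in its lowest state. With that term included, the step has a 12.6 kcal/mol barrier in electronic energy with zero-point energy above the reactant at its lowest located minimum at ωB97M-V/def2-TZVP//B3LYP-D3(BJ)/def2-SVP in the gas phase. Enthalpy comes next, with a 12.1 kcal/mol barrier in enthalpy above the reactant at its lowest located minimum at ωB97M-V/def2-TZVP//B3LYP-D3(BJ)/def2-SVP in the gas phase. The calculation then places a 13.3 kcal/mol barrier in free energy (harmonic, 1 atm) above the reactant at its lowest located minimum at ωB97M-V/def2-TZVP//B3LYP-D3(BJ)/def2-SVP in the gas phase. Treating the low modes gives a 13.1 kcal/mol barrier in free energy (low modes after Grimme, 1 atm) above the reactant at its lowest located minimum at ωB97M-V/def2-TZVP//B3LYP-D3(BJ)/def2-SVP in the gas phase. Then comes the standard state, with a 13.3 kcal/mol barrier in free energy (harmonic, 1 M) above the reactant at its lowest located minimum at ωB97M-V/def2-TZVP//B3LYP-D3(BJ)/def2-SVP in the gas phase, and beside it a 13.1 kcal/mol barrier in free energy (low modes after Grimme, 1 M) above the reactant at its lowest located minimum at ωB97M-V/def2-TZVP//B3LYP-D3(BJ)/def2-SVP in the gas phase.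

Next, keep the geometries and change the method. Level after level on the same structures (the saddle point and the minima on both sides, from B3LYP-D3(BJ)/def2-SVP), the barrier in electronic energy above the reactant at its lowest located minimum in the gas phase reads 14.3 kcal/mol at B3LYP-D3(BJ)/def2-SVP, 12.2 kcal/mol at M06-2X/6-31G(d), 14.2 kcal/mol at ωB97X-D/def2-SVP, 13.7 kcal/mol at ωB97X-D/def2-TZVP and 12.8 kcal/mol at ωB97M-V/def2-TZVP. Against the geometry's own level, from B3LYP-D3(BJ)/def2-SVP to M06-2X/6-31G(d)//B3LYP-D3(BJ)/def2-SVP the barrier, counted from the reactant at its lowest located minimum, falls by 2.1 kcal/mol; both barriers are in electronic energy in the gas phase. In the same comparison, from B3LYP-D3(BJ)/def2-SVP to ωB97X-D/def2-SVP//B3LYP-D3(BJ)/def2-SVP the barrier, counted from the reactant at its lowest located minimum, moves by 0.1 kcal/mol, which counts as about the same; both barriers are in electronic energy in the gas phase. Then, from B3LYP-D3(BJ)/def2-SVP to ωB97X-D/def2-TZVP//B3LYP-D3(BJ)/def2-SVP the barrier, counted from the reactant at its lowest located minimum, moves by 0.6 kcal/mol, which counts as about the same; both barriers are in electronic energy in the gas phase.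

Solvent is the last thing to vary. Going from the gas phase to a conductor-like polarizable continuum model of toluene at B3LYP-D3(BJ)/def2-SVP, in electronic energy, moves the barrier, counted from the reactant at its lowest located minimum, by 0.2 kcal/mol, which counts as about the same. Going from the gas phase to the SMD (solvation model based on density) continuum model of toluene at B3LYP-D3(BJ)/def2-SVP, in electronic energy, moves the barrier, counted from the reactant at its lowest located minimum, by 0.0 kcal/mol, which counts as about the same. Going from the gas phase to a conductor-like polarizable continuum model of acetonitrile at B3LYP-D3(BJ)/def2-SVP, in electronic energy, moves the barrier, counted from the reactant at its lowest located minimum, by 0.3 kcal/mol, which counts as about the same. Going from the gas phase to the SMD (solvation model based on density) continuum model of acetonitrile at B3LYP-D3(BJ)/def2-SVP, in electronic energy, moves the barrier, counted from the reactant at its lowest located minimum, by 0.3 kcal/mol, which counts as about the same.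

And where does the step lead? The path has a reaction energy in electronic energy between the minima at the two ends of the path at B3LYP-D3(BJ)/def2-SVP in the gas phase that comes to -0.1 kcal/mol. The step ends with a reaction energy in electronic energy between the minima at the two ends of the path at ωB97M-V/def2-TZVP//B3LYP-D3(BJ)/def2-SVP in the gas phase that comes to -0.1 kcal/mol.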